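Which bonds are made and broken, and between which labelled atoms, in the step `CN(C)C(=O)[C:1](=[CH2:8])[CH2:5][O:2][C:7]#[N:4]>>CN(C)C(=O)[C:1]([CH2:8][N:4]=[C:7]=[O:2])=[CH2:5]`? The step drawn here, read from left to right, is a [3,3]-sigmatropic rearrangement of an allylic cyanate or thiocyanate to an isocyanate or isothiocyanate. The bond N4-C8 has to be made and the bond O2-C5 has to be broken. The reactant is an allylic cyanate: C5 carries two hydrogens and is bonded to O2, O2 is bonded to the cyano carbon C7, and C7 is triply bonded to N4. The allyl unit runs from C5 through C1 to C8, and C8 is a methylene end, doubly bonded to C1. C1 carries no hydrogen; its substituent is the dimethylamide group, attached through the carbonyl carbon. The product is an isocyanate, with the chain N4, C7, O2 attached to C8 through N4. C7-O2 rises to a double bond, N4-C7 goes from a triple to a double bond, C5-C1 rises to a double bond, and C1-C8 drops to a single bond. At the saddle point the reacting atoms form a ring of six atoms: C8, C1, C5, O2, C7 and N4. As its zero a barrier has the reactant at its lowest located minimum; a solvent model enters by single points alone, on the geometries optimised in the gas phase; barriers are told in electronic energy, at B3LYP-D3(BJ)/def2-SVP. The barrier of this step is 16.8 kcal/mol in a conductor-like polarizable continuum model of acetonitrile, 16.0 kcal/mol in the SMD (solvation model based on density) continuum model of acetonitrile: the change of model shifts the barrier by -0.8 kcal/mol. Looking at all 384 counted steps of this class, the shifts centre on a median of -0.7 kcal/mol, with eight of ten inside -1.3 kcal/mol to -0.3 kcal/mol; this step, itself counted, lies within that span. Where a further step of this class comes in, its barrier in the conductor-like model of acetonitrile less 0.7 kcal/mol stands for the one in the SMD model of acetonitrile, in most cases within 0.6 kcal/mol, the span's greatest distance from the median; the margin is on the shift alone, not on how true either model is; at 0.6 kcal/mol the margin is over half of the median's 0.7 kcal/mol: the rule says which way the barrier shifts rather than how far. Taking this step as the case, 16.8 kcal/mol less 0.7 kcal/mol is 16.1 kcal/mol, and the calculation in the SMD model of acetonitrile has 16.0 kcal/mol, a distance of 0.1 kcal/mol, inside the margin; had nothing been taken off, 0.8 kcal/mol would lie between the two.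

How often such an estimate holds was counted on some computed cases of the class; for further cases it may hold less often.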